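`[CH3:7][OH:4].C[C@H](c1ccc(Br)cc1)[CH:2]=[O:8]>>[CH2:7]=[O:4].C[C@H](c1ccc(Br)cc1)[CH2:2][OH:8]`

`[CH3:7][OH:4].C[C@H](c1ccoc1)[CH:2]=[O:8]>>[CH2:7]=[O:4].C[C@H](c1ccoc1)[CH2:2][OH:8]`

As drawn, from left to right, either reaction is an uncatalysed transfer of two hydrogens from an alcohol to a carbonyl group.

The single change between the two structures is the ring group: the 4-bromophenyl member carries a 4-bromophenyl group where the 3-furyl member carries a 3-furyl group. The 4-bromophenyl group is a six-membered carbon ring with bromine on the ring carbon opposite the point of attachment. The 3-furyl group is a five-membered ring of four carbons and one oxygen, attached through a carbon one atom removed from that oxygen. In both members the alcohol is methanol, with H7 on its carbon C7 and H4 on its oxygen O4. The carbonyl partner is an aldehyde: its carbon C2 is double-bonded to O8 and joined to a carbon bearing a methyl group, a hydrogen and the ring group. The changed group therefore sits one carbon away from C2, on an atom that forms and breaks no bond. Two bonds break, H7-C7 and O4-H4, and two form, H7-C2 and H4-O8. C7-O4 rises to a double bond, and C2-O8 drops to a single bond. The products are formaldehyde and a primary alcohol, in which C2 bears the former H7 and O8 bears the former H4.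

Both levels use one set of geometries, optimised at B3LYP-D3(BJ)/def2-SVP; for either member a barrier is the height above the separated molecules; at 1.0 kcal/mol or less a gap counts as too close to call; the kind of energy and the medium stay the same throughout: electronic energy, in the gas phase.

The 4-bromophenyl member's barrier stands at 27.0 kcal/mol and the 3-furyl member's at 25.8 kcal/mol at B3LYP/def2-SVP: the 3-furyl member has the lower barrier, by 1.2 kcal/mol.

The 4-bromophenyl member comes to a barrier of 21.1 kcal/mol at B3LYP-D3(BJ)/def2-SVP, the 3-furyl member to one of 20.9 kcal/mol; the gap, 0.2 kcal/mol, is too close to call.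

The barriers move by -5.9 kcal/mol for the 4-bromophenyl member and by -4.9 kcal/mol for the 3-furyl member between B3LYP/def2-SVP and B3LYP-D3(BJ)/def2-SVP; taken as the 3-furyl member's barrier less the 4-bromophenyl member's, the gap is -1.2 kcal/mol at B3LYP/def2-SVP and -0.2 kcal/mol at B3LYP-D3(BJ)/def2-SVP, a move of 1.0 kcal/mol.

Across 250 counted pairs of 226 reactions in this class, the median size of a barrier's move is 5.2 kcal/mol, that of a gap's move 0.6 kcal/mol; 1.2 kcal/mol or less is the move of eight gaps in ten; counted over the 144 pairs whose gap is called at B3LYP/def2-SVP: the same order at B3LYP-D3(BJ)/def2-SVP in 111, the other order in none, too close to call in 33; this pair is among those counted.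

Should a further pair of this class come up, what the gap is at B3LYP/def2-SVP serves as the estimate at B3LYP-D3(BJ)/def2-SVP, and eight of ten stay within 1.2 kcal/mol of that; against a gap's 0.6 kcal/mol, a barrier's own median move is 5.2 kcal/mol: twice as much or more; these numbers leave aside how near either level comes to the truth.

Here the gap moves by 1.0 kcal/mol, which is within the allowance of 1.2 kcal/mol; the pair's order, called at B3LYP/def2-SVP, comes too close to call at B3LYP-D3(BJ)/def2-SVP.

How often such an estimate holds was counted on some computed cases of the class; for further cases it may hold less often.

On the same geometries the more reliable ωB97M-V/def2-TZVP gives barriers of 30.5 kcal/mol for the 4-bromophenyl member and 29.8 kcal/mol for the 3-furyl member.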